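The question is how high the barrier of this step stands, and from where that height is counted.

In `CO[c:6]1o[cH:2][cH:5][cH:9]1` the methoxy group sits on C6, beside the ring oxygen, and C2 on the other side of that oxygen carries a hydrogen. In `Brc1ccc(C[CH:4]=[O:1])cc1` the carbonyl carbon C4 bears O1 and a hydrogen and is joined to a methylene group, which leads on to the bromine-bearing benzene ring. The product is `CO[C@:6]12O[C@H:2]([CH:5]=[CH:9]1)[O:1][C@@H:4]2Cc1ccc(Br)cc1`. Two bonds form, C6-C4 and C2-O1. C4-O1, C6-C9 and C5-C2 each drop to a single bond, and C9-C5 rises to a double bond.

As drawn, from left to right, this step is a hetero-Diels-Alder reaction of a diene with a heterodienophile.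

From the structures one would expect the methoxy group to raise the electron density of the diene and lower the barrier. The forecaster reasoned that its strongest effect would fall on the remote alpha carbon. The forecaster judged this regiochemistry to be the less favourable one, so the group should help only modestly. The aldehyde should be an unactivated partner, since its benzylic substituent would neither withdraw strongly nor conjugate with the carbonyl. A carbonyl pi bond was thought to be a poor dienophile in general. The forecaster concluded that the climb should be a hard one.

The forecaster reasoned that the furan ring would give up its delocalization and that the oxygen bridge would cost energy. It thought a strong carbon-oxygen double bond would be traded for a single bond at further cost. It still expected a net release of energy.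

The barrier needs a convention before it has a value. The setting, unless another is named: electronic energy, ωB97M-V/def2-TZVP//B3LYP-D3(BJ)/def2-SVP, the gas phase, with a barrier measured from the separated molecules. The calculation gives a 23.4 kcal/mol barrier at ωB97M-V/def2-TZVP//B3LYP-D3(BJ)/def2-SVP in the gas phase, in electronic energy, above the separated molecules. The blind forecast of 30.0 kcal/mol for the barrier in electronic energy above the separated molecules at ωB97M-V/def2-TZVP//B3LYP-D3(BJ)/def2-SVP in the gas phase proved 6.6 kcal/mol too high.

The complex of the two partners is the other starting point, a minimum of its own. Counted from there, the same saddle point has a 30.7 kcal/mol barrier at ωB97M-V/def2-TZVP//B3LYP-D3(BJ)/def2-SVP in the gas phase, in electronic energy, above the complex of the two partners. The two zeros also stand apart at the level of the geometries. Counted from the complex of the two partners the barrier in electronic energy at B3LYP-D3(BJ)/def2-SVP in the gas phase is 9.8 kcal/mol higher than counted from the separated molecules. One caution: in a basis of this size each partner borrows the other's basis functions once the two are close, which lowers the complex and the transition state by a few kcal/mol against the separated molecules (basis-set superposition).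

The level of theory is the next thing to vary, with every geometry kept. On the geometries optimised at B3LYP-D3(BJ)/def2-SVP, the saddle point's and those of the minima on both sides, the barrier in electronic energy above the separated molecules in the gas phase comes to 20.7 kcal/mol at B3LYP-D3(BJ)/def2-SVP, 19.0 kcal/mol at B3LYP-D3(BJ)/6-31G(d), 25.0 kcal/mol at B3LYP-D3(BJ)/def2-TZVP, 17.7 kcal/mol at PBE0-D3(BJ)/def2-SVP and 23.4 kcal/mol at ωB97M-V/def2-TZVP. Each of these values can then be set against the level that supplied the geometries. Set against B3LYP-D3(BJ)/def2-SVP, B3LYP-D3(BJ)/6-31G(d)//B3LYP-D3(BJ)/def2-SVP lowers the barrier, counted from the separated molecules, by 1.7 kcal/mol; both barriers are in electronic energy in the gas phase. In the same way, set against B3LYP-D3(BJ)/def2-SVP, B3LYP-D3(BJ)/def2-TZVP//B3LYP-D3(BJ)/def2-SVP raises the barrier, counted from the separated molecules, by 4.3 kcal/mol; both barriers are in electronic energy in the gas phase. Likewise, set against B3LYP-D3(BJ)/def2-SVP, PBE0-D3(BJ)/def2-SVP//B3LYP-D3(BJ)/def2-SVP lowers the barrier, counted from the separated molecules, by 3.0 kcal/mol; both barriers are in electronic energy in the gas phase.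

Last comes the place where the step leads. This step has a reaction energy of -2.4 kcal/mol at ωB97M-V/def2-TZVP//B3LYP-D3(BJ)/def2-SVP in the gas phase, in electronic energy, between the separate, relaxed molecules of the two sides. The blind forecast of -4.0 kcal/mol for the reaction energy in electronic energy between the separate, relaxed molecules of the two sides at ωB97M-V/def2-TZVP//B3LYP-D3(BJ)/def2-SVP in the gas phase proved 1.6 kcal/mol too low, which counts as a hit. The path has a reaction energy of 5.0 kcal/mol at ωB97M-V/def2-TZVP//B3LYP-D3(BJ)/def2-SVP in the gas phase, in electronic energy, between the minima at the two ends of the path. It also has a reaction energy of 11.6 kcal/mol at B3LYP-D3(BJ)/def2-SVP in the gas phase, in electronic energy, between the minima at the two ends of the path.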